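Student: How far does the barrier of this step depend on the level at which I quote it?

Let us start with the bonds. In `C=[CH:2][O:9][CH2:6][N:4](C)CN` the vinyl carbon C2 is attached to O9, O9 to the methylene carbon C6, and C6 to the amine nitrogen N4. To reach the products, N4-C2 forms, C2-O9 breaks and C6-N4 breaks. That leaves O9 and C6 bonded only to each other among the heavy atoms, and C6-O9 rises to a double bond, which gives formaldehyde, `[O:9]=[CH2:6]`. The nitrogen, which keeps its methyl group and its aminomethyl group, now carries the vinyl group directly: `C=[CH:2][N:4](C)CN`. Written out, the whole step is `C=[CH:2][O:9][CH2:6][N:4](C)CN>>[O:9]=[CH2:6].C=[CH:2][N:4](C)CN`.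

Follow the four labelled atoms round: C2, O9, C6, N4, and back to C2 through the new bond. At the saddle point the reacting atoms form a ring of four atoms. All four changes belong to this one step.

The saddle point and the minima on both sides of it were optimised at B3LYP-D3(BJ)/def2-SVP in the gas phase. Every other level is a single point on those same structures. That leaves your question in three parts. How high is the barrier at the level that found the structures? What does each of the other levels give? And by how much does each differ from the starting value?

One convention before any energy: unless something else is named, an energy here is an electronic energy at B3LYP-D3(BJ)/def2-SVP in the gas phase, and a barrier is counted from the minimum at the reactant end of the path.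

For the barrier itself, keeping the structures of the saddle point and of the minima on both sides as B3LYP-D3(BJ)/def2-SVP gave them, the barrier in electronic energy above the minimum at the reactant end of the path in the gas phase is 56.1 kcal/mol at B3LYP-D3(BJ)/def2-SVP, 58.5 kcal/mol at B3LYP/def2-SVP, 54.1 kcal/mol at M06-2X/def2-TZVP and 53.0 kcal/mol at ωB97M-V/def2-TZVP.

The reaction energies deserve a paragraph of their own. Between the two end minima the level of the structures yields a reaction energy of 6.6 kcal/mol in electronic energy between the minima at the two ends of the path at B3LYP-D3(BJ)/def2-SVP in the gas phase. With the dispersion term left out, the result is a reaction energy of 8.3 kcal/mol in electronic energy between the minima at the two ends of the path at B3LYP/def2-SVP//B3LYP-D3(BJ)/def2-SVP in the gas phase. The third level in our list returns a reaction energy of 9.3 kcal/mol in electronic energy between the minima at the two ends of the path at M06-2X/def2-TZVP//B3LYP-D3(BJ)/def2-SVP in the gas phase. The fourth has a reaction energy of 8.4 kcal/mol in electronic energy between the minima at the two ends of the path at ωB97M-V/def2-TZVP//B3LYP-D3(BJ)/def2-SVP in the gas phase.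

Now the shifts of the barrier, each against the level of the structures and in the same order of levels. As for the dispersion term, at B3LYP-D3(BJ)/def2-SVP, in electronic energy, the D3(BJ) dispersion term lowers the barrier, counted from the minimum at the reactant end of the path, by 2.4 kcal/mol. Next, in electronic energy in the gas phase, the change from B3LYP-D3(BJ)/def2-SVP to M06-2X/def2-TZVP//B3LYP-D3(BJ)/def2-SVP lowers the barrier, counted from the minimum at the reactant end of the path, by 2.0 kcal/mol. Finally, in electronic energy in the gas phase, the change from B3LYP-D3(BJ)/def2-SVP to ωB97M-V/def2-TZVP//B3LYP-D3(BJ)/def2-SVP lowers the barrier, counted from the minimum at the reactant end of the path, by 3.1 kcal/mol.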